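A: The groups as drawn in `O=[C:3]1[CH:2]=[C:6](c2ccccc2)[C@@H:4]1Oc1ccccc1>>O=[C:3]=[CH:2]/[C:6](c1ccccc1)=[CH:4]\Oc1ccccc1`: C4 carries a phenoxy group and one hydrogen, C6 next to it carries a phenyl group, C3 on the other side of C4 is the carbonyl carbon, and C2 carries one hydrogen.

B: What ring is that?

A: A four-membered one, closed by C3, C2, C6 and C4. The only carbon-carbon double bond of the ring lies between C2 and C6, and the carbonyl oxygen is attached to C3 outside the ring.

B: And on the right of the arrow?

A: An open chain of the same atoms: the oxygen, C3, C2, C6 and C4, linked in that order, with the phenyl group on C6 and the phenoxy group on C4. The product is an isomer of the reactant, and neither side bears a formal charge.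

B: Which bonds have to change?

A: C3-C4 breaks, and the ring opens. No two atoms become bonded that were unbonded in the reactant, so no bond forms.

B: And the rest of the skeleton?

A: C3-C2 rises to a double bond, so C3 ends up with two double bonds, one to oxygen and one to C2: the ketene unit of the product. C6-C4 rises to a double bond, and C2-C6 drops to a single bond.

B: What becomes of C4?

A: In the reactant it is the one stereocentre, bearing the phenoxy group, a hydrogen, C3 and C6. In the product C4 holds only C6, its hydrogen and the phenoxy group, and the stereocentre is gone.

B: One bond breaks and three change order, all among C3, C2, C6 and C4. How high is the barrier for this?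

A: Each number in a solvent rests on single points at the gas-phase geometries, in electronic energy at B3LYP-D3(BJ)/def2-SVP, and is set against the gas phase; the barrier is counted from the minimum at the reactant end of the path; up to 0.5 kcal/mol counts as about the same. The calculation gives the ring opening a barrier of 32.5 kcal/mol in the gas phase.

B: For acetonitrile, the conductor-like model raises the barrier by 1.2 kcal/mol; SMD raises it by 1.5 kcal/mol.

A: For toluene, the conductor-like model raises the barrier by 0.6 kcal/mol; SMD raises it by 1.0 kcal/mol.

B: In the conductor-like model the barrier comes out 0.6 kcal/mol higher in acetonitrile than in toluene.

A: By charge is meant the IAO charge.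

B: The labelled atoms are the four ring carbons of `O=[C:3]1[CH:2]=[C:6](c2ccccc2)[C@@H:4]1Oc1ccccc1`, namely C3 the carbonyl carbon, C2 with its hydrogen, C6 with the phenyl group and C4 with the phenoxy group; at them C3-C4 breaks, C3-C2 and C6-C4 rise to double bonds, and C2-C6 drops to a single bond.

A: Signs aside, the labelled atoms bear about as much charge at the transition state as at the reactant end of the path. Take 100 steps computed alike whose labelled atoms bear about as much charge, signs aside, at the transition state: acetonitrile in the conductor-like model lowers the barrier in 46 of them, leaves it about the same in 36 and raises it in 18; this step is among the 18 with the higher barrier; in SMD acetonitrile raises this step's barrier.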